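A: Start with the groups in `COC[C:8]#[N+:5][CH-:1][C:2](C(F)(F)F)=[O:7]>>COC[c:8]1[n:5][cH:1][c:2](C(F)(F)F)[o:7]1`. C8 carries a methoxymethyl group and is tied to N5 by a triple bond. N5 bears the formal positive charge, and its neighbour C1, with one hydrogen, bears the formal negative charge.

B: And the far end of the chain?

A: C1 is joined to C2, the carbonyl carbon, which holds a trifluoromethyl group and the carbonyl oxygen O7. The chain runs C8, N5, C1, C2, O7.

B: Which bond is new?

A: C8-O7 forms. C2-O7 drops to a single bond, C8-N5 drops from a triple to a double bond, and C1-C2 gains double-bond character. The product holds a five-membered ring with one nitrogen and one oxygen, and both formal charges are gone. The step drawn here, read from left to right, is a ring closure of a C-acyl nitrile ylide to an oxazole.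

B: Then two things are open. How high is the saddle point, and how far does that number differ from level to level? And how much energy does the ring closure release at each level?

A: The saddle point and the minima on both sides were optimised at B3LYP-D3(BJ)/def2-SVP in gas phase, and every other level is a single point on those structures. What follows is electronic energy at B3LYP-D3(BJ)/def2-SVP in the gas phase, with each barrier counted from the reactant at its lowest located minimum, wherever nothing else is named. For this ring closure the calculation gives a 2.7 kcal/mol barrier at B3LYP-D3(BJ)/def2-SVP in the gas phase, in electronic energy, above the reactant at its lowest located minimum.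

B: And the single points?

A: The series opens with a 3.2 kcal/mol barrier at B3LYP/def2-SVP//B3LYP-D3(BJ)/def2-SVP in the gas phase, in electronic energy, above the reactant at its lowest located minimum. Next comes a 2.5 kcal/mol barrier at PBE0-D3(BJ)/def2-SVP//B3LYP-D3(BJ)/def2-SVP in the gas phase, in electronic energy, above the reactant at its lowest located minimum. The series closes with a 1.0 kcal/mol barrier at ωB97M-V/def2-TZVP//B3LYP-D3(BJ)/def2-SVP in the gas phase, in electronic energy, above the reactant at its lowest located minimum.

B: Now the reaction energies.

A: On the optimised structures the step comes out with a -35.8 kcal/mol reaction energy at B3LYP-D3(BJ)/def2-SVP in the gas phase, in electronic energy, between the reactant and the product, each at its lowest located minimum. The single points give a -36.0 kcal/mol reaction energy at B3LYP/def2-SVP//B3LYP-D3(BJ)/def2-SVP in the gas phase, in electronic energy, between the reactant and the product, each at its lowest located minimum. Then there is a -41.9 kcal/mol reaction energy at PBE0-D3(BJ)/def2-SVP//B3LYP-D3(BJ)/def2-SVP in the gas phase, in electronic energy, between the reactant and the product, each at its lowest located minimum. The series ends with a -44.9 kcal/mol reaction energy at ωB97M-V/def2-TZVP//B3LYP-D3(BJ)/def2-SVP in the gas phase, in electronic energy, between the reactant and the product, each at its lowest located minimum.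

B: What about the barrier against the level of the geometry, in the same order?

A: Take the dispersion term on its own: at B3LYP-D3(BJ)/def2-SVP, in electronic energy, the D3(BJ) dispersion term moves the barrier, counted from the reactant at its lowest located minimum, by 0.5 kcal/mol: the two values count as about the same.

B: The next level?

A: With B3LYP-D3(BJ)/def2-SVP as the reference, PBE0-D3(BJ)/def2-SVP//B3LYP-D3(BJ)/def2-SVP moves the barrier, counted from the reactant at its lowest located minimum, by no more than 0.2 kcal/mol, in electronic energy in the gas phase: the two values count as about the same.

B: And the last one?

A: With B3LYP-D3(BJ)/def2-SVP as the reference, ωB97M-V/def2-TZVP//B3LYP-D3(BJ)/def2-SVP gives a barrier, counted from the reactant at its lowest located minimum, that is 1.7 kcal/mol lower, in electronic energy in the gas phase.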